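`CC(=O)O/[CH:4]=[CH:5]/[CH:9]=[CH2:3].C[C:2]#[C:1]C#N>>CC(=O)O[C@@H:4]1[CH:5]=[CH:9][CH2:3][C:1](C#N)=[C:2]1C`

`CCS/[CH:4]=[CH:5]/[CH:9]=[CH2:3].C[C:2]#[C:1]C#N>>CCS[C@H:4]1[CH:5]=[CH:9][CH2:3][C:1](C#N)=[C:2]1C`

The pair shown is made of two reactions of a single class: each time, from left to right as drawn, a Diels-Alder reaction with an alkyne as the dienophile.

The single change between the two structures is the group on C4: the acetoxy member carries an acetoxy group there, the ethylthio member an ethylthio group. The left-hand side of each reaction holds two molecules. One is an open-chain diene with double bonds between C4 and C5 and between C9 and C3. The other is an alkyne whose C1 bears a cyano group and whose C2 bears a methyl group. The right-hand side holds one molecule, with a six-membered ring made of C4, C5, C9, C3, C1 and C2. For both members, the right-hand side has two bonds that the left-hand side lacks: C3-C1 and C4-C2 are new. The C9-C5 bond rises to a double bond. C3-C9 drops to a single bond, and so does C5-C4. C1-C2, a triple bond on the left-hand side, is a double bond on the right-hand side. No link between two atoms is gone. The changed group sits directly on C4 on both sides: at the end of the diene on the left-hand side, and on a ring carbon joined to C2 by a new bond on the right-hand side.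

Neither the kind of energy nor the level changes: each number is an electronic reaction energy at B3LYP-D3(BJ)/def2-SVP; a difference of 1.0 kcal/mol or less is too close to call; above that, the lower reaction energy is the more negative or less positive one; one definition serves both members: right-hand side less left-hand side, taken between the separate, relaxed molecules of the two sides; structures are not part of the comparison: reactants and products are the gas-phase ones in both media.

The reaction energies in the gas phase are -60.5 kcal/mol (the acetoxy member) and -63.0 kcal/mol (the ethylthio member); the two differ by 2.5 kcal/mol, with the ethylthio member the lower.

The acetoxy member has a reaction energy of -59.1 kcal/mol in a conductor-like polarizable continuum model of acetonitrile, the ethylthio member one of -61.1 kcal/mol: the ethylthio member is lower in reaction energy by 2.0 kcal/mol.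

The ethylthio member's reaction energy less the acetoxy member's equals the energy of an exchange on paper, in which the ethylthio member's reaction runs forwards and the acetoxy member's backwards.

Between the gas phase and the conductor-like model of acetonitrile the shifts in reaction energy are +1.4 kcal/mol for the acetoxy member, +1.9 kcal/mol for the ethylthio member; the difference between the two changes by 0.5 kcal/mol, from -2.5 kcal/mol to -2.0 kcal/mol.

From 157 reactions of this class 112 pairs were formed and counted: 0.4 kcal/mol is the median size of a difference's change, 1.0 kcal/mol that of a reaction energy's shift; in eight pairs out of ten the change is 0.9 kcal/mol or less; a lower member is named in the gas phase in 92 pairs; in the conductor-like model of acetonitrile that member stays lower in 84, gives way in none, and the call is too close in 8; the pairs counted for the class include this pair.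

For one more pair from the class, estimate the difference in the conductor-like model of acetonitrile by the one in the gas phase; eight times out of ten the two lie within 0.9 kcal/mol; the lower member stays the lower in 84 of 92 pairs that can be ranked; one reaction energy alone shifts by 1.0 kcal/mol in the median, at least double the 0.4 kcal/mol of a difference; agreement between the two settings is counted; the accuracy of the continuum model is a separate matter.

In this pair the difference changes by 0.5 kcal/mol, within the rule's 0.9 kcal/mol; and the ethylthio member keeps the lower reaction energy from the gas phase to the conductor-like model of acetonitrile.

How often such an estimate holds was counted on some computed cases of the class; for further cases it may hold less often.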